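The bonds to make and break stand in `[F:9][C:6][Cl:8].C[SiH:2](C)c1ccccc1>>C[Si:2](C)(c1ccccc1)[C@@H:6]([F:9])[Cl:8]`: C6-Si2 forms, C6-H2 forms and Si2-H2 breaks. On the left, C6 has F9 and Cl8 as its only neighbours, while Si2 carries two methyl groups, a phenyl ring and H2. On the right, C6 holds F9, Cl8, Si2 and the former H2. As drawn, from left to right, this step is an insertion of a singlet carbene into the Si-H bond of a hydrosilane.

Anyone planning this step asks how high the barrier is. That question opens others. Which kind of energy is being quoted? How far does each added correction move the figure? Does the choice of standard state matter? And does the count begin at the separated molecules or at the complex they form? One saddle point can carry several correct numbers, so each one needs its label.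

For what comes next, energies are given in electronic energy at ωB97M-V/def2-TZVP//B3LYP-D3(BJ)/def2-SVP in the gas phase and a barrier is counted from the separated molecules, unless something else is named. The calculation finds a 4.0 kcal/mol barrier at ωB97M-V/def2-TZVP//B3LYP-D3(BJ)/def2-SVP in the gas phase, in electronic energy, above the separated molecules. The next kind of energy brings a 4.7 kcal/mol barrier at ωB97M-V/def2-TZVP//B3LYP-D3(BJ)/def2-SVP in the gas phase, in electronic energy with zero-point energy, above the separated molecules. Then comes a 4.4 kcal/mol barrier at ωB97M-V/def2-TZVP//B3LYP-D3(BJ)/def2-SVP in the gas phase, in enthalpy, above the separated molecules.

The next quantity is the one that goes with how fast a step runs at a given temperature: the gap between the saddle point and its starting point, with heat and disorder weighed in. For this step, the saddle point carries a 17.0 kcal/mol barrier at ωB97M-V/def2-TZVP//B3LYP-D3(BJ)/def2-SVP in the gas phase, in free energy (harmonic, 1 atm), above the separated molecules. A different treatment of the low modes brings a 17.6 kcal/mol barrier at ωB97M-V/def2-TZVP//B3LYP-D3(BJ)/def2-SVP in the gas phase, in free energy (low modes after Grimme, 1 atm), above the separated molecules. A new standard state brings a 15.1 kcal/mol barrier at ωB97M-V/def2-TZVP//B3LYP-D3(BJ)/def2-SVP in the gas phase, in free energy (harmonic, 1 M), above the separated molecules. The series closes, with both changes made, on a 15.7 kcal/mol barrier at ωB97M-V/def2-TZVP//B3LYP-D3(BJ)/def2-SVP in the gas phase, in free energy (low modes after Grimme, 1 M), above the separated molecules.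

All of these figures start from the separated molecules. The two partners can also meet and settle into a complex, and that minimum at the reactant end of the path is a starting point of its own. From that complex, the calculation arrives at a 6.5 kcal/mol barrier at ωB97M-V/def2-TZVP//B3LYP-D3(BJ)/def2-SVP in the gas phase, in electronic energy, above the complex of the two partners. The same saddle point also has a 9.7 kcal/mol barrier at ωB97M-V/def2-TZVP//B3LYP-D3(BJ)/def2-SVP in the gas phase, in free energy (harmonic, 1 atm), above the complex of the two partners. With the low modes treated the other way, it has an 8.2 kcal/mol barrier at ωB97M-V/def2-TZVP//B3LYP-D3(BJ)/def2-SVP in the gas phase, in free energy (low modes after Grimme, 1 atm), above the complex of the two partners.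

How far apart do the two zeros lie with the method used for the geometry? Counted from the complex of the two partners the barrier in electronic energy at B3LYP-D3(BJ)/def2-SVP in the gas phase is 4.0 kcal/mol higher than counted from the separated molecules. The depth of the complex is no sharp number here: in a double-zeta basis close partners borrow each other's basis functions, and that lowers both the complex and the transition state by a few kcal/mol against the separated molecules.

Where does the step lead once C6 holds both Si2 and the former H2? The step has a -69.9 kcal/mol reaction energy at ωB97M-V/def2-TZVP//B3LYP-D3(BJ)/def2-SVP in the gas phase, in electronic energy, between the minima at the two ends of the path. The geometry method gives a -71.4 kcal/mol reaction energy at B3LYP-D3(BJ)/def2-SVP in the gas phase, in electronic energy, between the minima at the two ends of the path.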